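A carbanion beside a three-membered ring: the forecaster thought of a ring expansion as soon as it saw the drawing. I follow that thought before I look at any number.

Let me set the structures down. The reactant is `N[C@H:4]1O[C@@H:2]1/[CH:7]=[NH+:5]\[CH2-:1]`. It has an epoxide made of C4, C2 and an oxygen. C4 carries an amino group. C2 carries the chain C7, N5, C1, drawn with a plus on N5 and a minus on C1. The product is `N[CH:4]1O[CH:2]=[CH:7][NH:5][CH2:1]1`, a six-membered ring without formal charges. Reading one against the other, C4-C1 forms and C4-C2 breaks. C2-C7 rises to a double bond. C7-N5 drops to a single bond. So C4 leaves C2 and ends on C1, and the oxygen stays bonded to both C4 and C2.

Now the reasoning toward a barrier. The forecaster reasoned that C1 should act as a strong nucleophile toward C4. It reasoned that C4 could tolerate partial positive character, because it bears both the ring oxygen and the amino group. The electron pair left on C2 was expected to spread into the iminium unit. Opening the small ring was expected to pay for much of the reorganisation. Against that, the forecaster argued that the short tether would force C1 to swing over through a twisted arrangement, and that the ylide would give up some conjugation. Weighing both sides, the forecaster expected a climb that is easy to make.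

Then the look of the saddle point. The forecaster expected a step that releases much energy, and it reasoned that bond forming should therefore stand before its midpoint. It thought that the breaking bond would nevertheless have to be well stretched for the shift to go. Its guess for the position was therefore central. The forming bond was expected to be long, and the breaking bond was expected to be clearly stretched.

I commit to that and turn to the calculation. Geometry comes first. Is there an intermediate on the way? In the calculation, the path runs in one stage. The stationary point between the two minima has a single imaginary frequency of 617i cm-1.

I take the forming bond. The optimised saddle point has C4-C1 measuring 2.63 Å at the transition state. For that distance, the forecast of 2.25 Å for C4-C1 is 0.38 Å shorter than the calculated value. At the other end I find C4-C1 measuring 1.54 Å at the product end of the path.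

Next the breaking bond. It starts with C4-C2 measuring 1.47 Å at the reactant end of the path. The saddle point then shows C4-C2 measuring 1.89 Å at the transition state. The forecast of 2.05 Å for C4-C2 is 0.16 Å longer than the calculated value.

What moves in the imaginary mode? There, C4-C2 makes up 87% of the stretching of the two forming and breaking bonds in the imaginary mode, and C4-C1 makes up 13% of the stretching of the two forming and breaking bonds in the imaginary mode.

Now the height. A word on conventions: energies are given in electronic energy at ωB97M-V/def2-TZVP//B3LYP-D3(BJ)/def2-SVP in the gas phase, unless something else is named, and a barrier is counted from the minimum at the reactant end of the path. The climb comes out as a 37.1 kcal/mol barrier in electronic energy above the minimum at the reactant end of the path at ωB97M-V/def2-TZVP//B3LYP-D3(BJ)/def2-SVP in the gas phase. Set against it, the blind forecast of 14.0 kcal/mol for the barrier in electronic energy above the minimum at the reactant end of the path at ωB97M-V/def2-TZVP//B3LYP-D3(BJ)/def2-SVP in the gas phase lies 23.1 kcal/mol under the calculated value. The whole step has a reaction energy in electronic energy between the minima at the two ends of the path at ωB97M-V/def2-TZVP//B3LYP-D3(BJ)/def2-SVP in the gas phase that comes to -56.9 kcal/mol.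

How far have the bonds come at the top? For what follows, the charges are IAO charges and the bond orders are of Wiberg's kind, in the IAO basis, at B3LYP-D3(BJ)/def2-SVP. I read a C4-C1 bond order of 0.34 at the transition state and a C4-C2 bond order of 0.47. As progress, C4-C1 has covered 33% of the way to its product bond order, and C4-C2 has covered 51% of the way to its product bond order. The two flanking bonds show a C1-N5 bond order of 1.29 and a C2-C7 bond order of 1.41. One figure covers the pair: on average the two forming and breaking bonds stand at 42% of their change in bond order. Beside it stands a synchronicity of 0.79 at the transition state. As to where the saddle point lies, the blind forecast that the transition state would be central holds: the saddle point is central.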